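Reading `[CH2:7]=[C:4](C)[C:6](=[CH2:1])N` as drawn, I see a four-carbon diene chain, C1, C6, C4 and C7, with both ends as plain methylene groups. The two inner carbons each carry one group: an amino group sits on C6, next to the C1 methylene, and a methyl group sits on C4, next to the C7 methylene. The product `CC1=C(N)CC1` keeps both groups where they were, now on the two carbons of a ring double bond.

The bookkeeping is short. C1-C7 forms and joins the two methylene ends, so a ring closes. C6-C1 drops to a single bond, C4-C7 drops to a single bond, and the middle bond C6-C4 rises to a double bond. At the saddle point the reacting atoms form a ring of four atoms. The whole labelled change is `C[C:4](=[CH2:7])[C:6](N)=[CH2:1]>>C[C:4]1=[C:6](N)[CH2:1][CH2:7]1`.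

What I want to know as somebody who reads barriers in papers is this: how high is the climb to that saddle point, where does the cyclobutene end up against the open diene, and how far does the answer depend on the level that is named beside it? A word on conventions comes before any energy: barriers are counted from the minimum at the reactant end of the path; unless something else is named they are given in electronic energy, in the gas phase, at B3LYP-D3(BJ)/def2-SVP. The saddle point and the minima on both sides were optimised at that level, and every other level is a single point on those structures.

For the closure itself, the geometry's own level gives a barrier in electronic energy above the minimum at the reactant end of the path at B3LYP-D3(BJ)/def2-SVP in the gas phase that comes to 39.4 kcal/mol. For the ring against the diene it gives a reaction energy in electronic energy between the minima at the two ends of the path at B3LYP-D3(BJ)/def2-SVP in the gas phase that comes to 3.4 kcal/mol.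

What does the dispersion term contribute? Taking it away leaves a barrier in electronic energy above the minimum at the reactant end of the path at B3LYP/def2-SVP//B3LYP-D3(BJ)/def2-SVP in the gas phase that comes to 39.2 kcal/mol. Put as a shift, at B3LYP-D3(BJ)/def2-SVP, in electronic energy, the D3(BJ) dispersion term moves the barrier, counted from the minimum at the reactant end of the path, by 0.3 kcal/mol, which counts as about the same. The matching energy of the step is a reaction energy in electronic energy between the minima at the two ends of the path at B3LYP/def2-SVP//B3LYP-D3(BJ)/def2-SVP in the gas phase that comes to 2.3 kcal/mol.

Next comes another named level, where the closure has a barrier in electronic energy above the minimum at the reactant end of the path at M06-2X/def2-TZVP//B3LYP-D3(BJ)/def2-SVP in the gas phase that comes to 42.0 kcal/mol. Against the geometry's own level, in electronic energy in the gas phase, the change from B3LYP-D3(BJ)/def2-SVP to M06-2X/def2-TZVP//B3LYP-D3(BJ)/def2-SVP raises the barrier, counted from the minimum at the reactant end of the path, by 2.5 kcal/mol. The product side here stands at a reaction energy in electronic energy between the minima at the two ends of the path at M06-2X/def2-TZVP//B3LYP-D3(BJ)/def2-SVP in the gas phase that comes to 4.1 kcal/mol.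

The remaining level yields a barrier in electronic energy above the minimum at the reactant end of the path at ωB97M-V/def2-TZVP//B3LYP-D3(BJ)/def2-SVP in the gas phase that comes to 41.0 kcal/mol, and for the two ends of the path a reaction energy in electronic energy between the minima at the two ends of the path at ωB97M-V/def2-TZVP//B3LYP-D3(BJ)/def2-SVP in the gas phase that comes to 3.2 kcal/mol. As for its shift, in electronic energy in the gas phase, the change from B3LYP-D3(BJ)/def2-SVP to ωB97M-V/def2-TZVP//B3LYP-D3(BJ)/def2-SVP raises the barrier, counted from the minimum at the reactant end of the path, by 1.5 kcal/mol.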